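Bonds that change in `C[C@@:7]1(c2ccc([N+](=O)[O-])cc2)[CH2:3][C:2](=O)[O:6]1>>C[C:7](c1ccc([N+](=O)[O-])cc1)=[O:6].O=[C:2]=[CH2:3]`: C3-C7 breaks, O6-C2 breaks, C3-C2 rises to a double bond, and C7-O6 rises to a double bond. The step drawn here, read from left to right, is a [2+2] cycloreversion of a beta-lactone to a ketene and a carbonyl compound.

Start with the reactant, `C[C@@:7]1(c2ccc([N+](=O)[O-])cc2)[CH2:3][C:2](=O)[O:6]1`, one neutral molecule built around a four-membered ring. The ring runs C7, C3, C2, O6 and back to C7. Its four bonds fall into two pairs. C3-C7 and O6-C2 share no atom, and these two break. C3-C2 and C7-O6 share no atom either, and each of these stays and rises to a double bond.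

Now the atoms one at a time. C2 is the carbonyl carbon of the ring: it has a double bond to an oxygen outside the ring, plus single bonds to C3 and O6. That outer oxygen has no label, and its double bond to C2 is drawn on both sides of the arrow. O6 is the ring oxygen, with single bonds to C2 and C7. C3 is a methylene carbon with two hydrogens, bonded to C2 and C7, and it carries no substituent. C7 is the substituted ring carbon and the one stereocentre of the molecule. Its four different neighbours are O6, C3, a methyl group and a benzene ring. That benzene ring carries a nitro group para to the carbon bonded to C7. The nitro group has a formal plus on nitrogen and a formal minus on one oxygen, with no net charge.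

The products are two neutral molecules, and the four-membered ring is gone. In `C[C:7](=[O:6])c1ccc([N+](=O)[O-])cc1`, the new double bond joins C7 to O6, and C7 now bears the methyl group, the nitrophenyl group and O6, with its stereocentre gone. In `[CH2:3]=[C:2]=O`, the new double bond joins C3 to C2, and C2 now bears two double bonds, one to C3 and one to the outer oxygen.

Counted from the reactant at its lowest located minimum; in this class one molecule passes through the saddle point; all at B3LYP-D3(BJ)/def2-SVP, geometries and harmonic frequencies too, as an ideal gas at 298.15 K and 1 atm. From electronic to Gibbs free energy a barrier adds three changes: zero-point energy, thermal enthalpy, and entropy times minus the temperature. The barrier goes from 48.0 kcal/mol in electronic energy to 44.7 kcal/mol in free energy: by -3.3 kcal/mol. One molecule keeps its translation and nearly all its rotation: the entropy term alone comes to -0.8 kcal/mol. 166 reactions of the class are counted: their median correction is -3.4 kcal/mol, and four of five run from -4.2 kcal/mol to -2.7 kcal/mol; here it lies inside that range. For a further reaction of the class: its electronic barrier less 3.4 kcal/mol, margin 0.8 kcal/mol: enough in at least four of five counted reactions. What the median correction gives here, 44.6 kcal/mol, misses the computed 44.7 kcal/mol by 0.1 kcal/mol: inside the margin.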